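`CC(C)(C)/[CH:8]=[CH:5]\[CH2:7][O:1][CH:3]=[CH2:9]`

Two sigma bonds decide this one. C9-C8 forms. O1-C7 breaks. That is the whole exchange of single bonds, and I write the step out to keep the labels straight: `CC(C)(C)/[CH:8]=[CH:5]\[CH2:7][O:1][CH:3]=[CH2:9]>>CC(C)(C)[C@H:8]([CH2:9][CH:3]=[O:1])[CH:5]=[CH2:7]`.

Now the rest of the chain. C3-O1 rises to a double bond, which gives the aldehyde end of the product. C7-C5 rises to a double bond, which gives the terminal vinyl group. C9-C3 drops to a single bond. C5-C8 drops to a single bond. C8 carries the tert-butyl group and becomes a stereocentre in `C=C[C@@H](CC=O)C(C)(C)C`.

I count the reacting atoms: O1, C3, C9, C8, C5, C7. At the saddle point they form a ring of six atoms, and its shape is a boat. The saddle point and the minima on both sides were optimised at B3LYP-D3(BJ)/def2-SVP. Every other level is a single point on those structures.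

What is open? How high is the barrier? And how does that number differ when another level is named beside it?

I need a convention: what follows is electronic energy at B3LYP-D3(BJ)/def2-SVP in the gas phase wherever nothing else is named, with each barrier counted from the reactant at its lowest located minimum.

Shifts come next, level by level. I begin with the dispersion term: at B3LYP-D3(BJ)/def2-SVP, in electronic energy, the D3(BJ) dispersion term lowers the barrier, counted from the reactant at its lowest located minimum, by 4.3 kcal/mol. I keep the bare version and change the basis set: going from B3LYP-D3(BJ)/def2-SVP to B3LYP/6-31G(d)//B3LYP-D3(BJ)/def2-SVP, in electronic energy in the gas phase, raises the barrier, counted from the reactant at its lowest located minimum, by 2.9 kcal/mol. Next in my order, going from B3LYP-D3(BJ)/def2-SVP to PBE0-D3(BJ)/def2-SVP//B3LYP-D3(BJ)/def2-SVP, in electronic energy in the gas phase, raises the barrier, counted from the reactant at its lowest located minimum, by 3.8 kcal/mol. Then the remaining pair of levels. With the Pople basis, going from B3LYP-D3(BJ)/def2-SVP to M06-2X/6-31G(d)//B3LYP-D3(BJ)/def2-SVP, in electronic energy in the gas phase, raises the barrier, counted from the reactant at its lowest located minimum, by 8.0 kcal/mol. With the triple-zeta basis, going from B3LYP-D3(BJ)/def2-SVP to M06-2X/def2-TZVP//B3LYP-D3(BJ)/def2-SVP, in electronic energy in the gas phase, raises the barrier, counted from the reactant at its lowest located minimum, by 7.9 kcal/mol.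

Now the barriers themselves. For this boat saddle point, the barrier in electronic energy above the reactant at its lowest located minimum in the gas phase, always with the saddle point and the minima on both sides as optimised at B3LYP-D3(BJ)/def2-SVP, comes to 33.4 kcal/mol at B3LYP-D3(BJ)/def2-SVP, 36.4 kcal/mol at B3LYP/6-31G(d), 37.8 kcal/mol at B3LYP/def2-SVP, 41.5 kcal/mol at M06-2X/6-31G(d), 41.3 kcal/mol at M06-2X/def2-TZVP and 37.2 kcal/mol at PBE0-D3(BJ)/def2-SVP.

The reaction energies get their own look. How much separates `C=COC/C=C\C(C)(C)C` from the aldehyde? The geometry's own level has a reaction energy in electronic energy between the separate, relaxed molecules of the two sides at B3LYP-D3(BJ)/def2-SVP in the gas phase that comes to -16.9 kcal/mol. I set beside it a reaction energy in electronic energy between the separate, relaxed molecules of the two sides at B3LYP/def2-SVP//B3LYP-D3(BJ)/def2-SVP in the gas phase that comes to -14.4 kcal/mol. Then comes a reaction energy in electronic energy between the separate, relaxed molecules of the two sides at B3LYP/6-31G(d)//B3LYP-D3(BJ)/def2-SVP in the gas phase that comes to -15.2 kcal/mol. The next single point yields a reaction energy in electronic energy between the separate, relaxed molecules of the two sides at PBE0-D3(BJ)/def2-SVP//B3LYP-D3(BJ)/def2-SVP in the gas phase that comes to -18.1 kcal/mol. On the same structures I find a reaction energy in electronic energy between the separate, relaxed molecules of the two sides at M06-2X/6-31G(d)//B3LYP-D3(BJ)/def2-SVP in the gas phase that comes to -17.0 kcal/mol. I close the set with a reaction energy in electronic energy between the separate, relaxed molecules of the two sides at M06-2X/def2-TZVP//B3LYP-D3(BJ)/def2-SVP in the gas phase that comes to -15.6 kcal/mol.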